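Look at the bonds that have to be made and broken in `C[Si:8](C)(C)[C@@H:1]1[CH:3]=[CH:9][CH:6]=[C:7]1C1CC1>>C[Si:8](C)(C)[C@H:3]1[CH:1]=[C:7](C2CC2)[CH:6]=[CH:9]1`. Si8-C3 forms and Si8-C1 breaks. What is this silicon? Si8 is the centre of a trimethylsilyl group, and in the reactant it is bonded to C1. C1 is the saturated carbon of a five-membered ring: it bears the silyl group and a hydrogen, and its ring neighbours are C3 and C7. C7 carries a cyclopropyl group, and C3 carries a hydrogen. Where does the silicon end up? On C3, as you can read from `C[Si:8](C)(C)[C@H:3]1[CH:1]=[C:7](C2CC2)[CH:6]=[CH:9]1`, so the silyl group passes from one ring carbon to its neighbour. C3 is now the saturated carbon of the ring, with silicon and hydrogen on it, and C1 has become a ring carbon in a double bond.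

And what becomes of the double bonds? The reactant has them at C3-C9 and C6-C7, and the product has them at C1-C7 and C9-C6. C3-C9 drops to a single bond, and so does C6-C7. C1-C7 rises to a double bond, and C9-C6 rises to a double bond as well. Walk round the ring of the product and you count the same five carbons: C3, C1, C7, C6 and C9. No bond of the carbon ring breaks. C7 keeps its cyclopropyl group, and in the product it is doubly bonded to C1 and singly bonded to C6. The three methyl groups on silicon and the cyclopropyl ring take no part in any bond change. Both structures are neutral, with no formal charge on any atom.

So how high is the pass between these two structures?

Each number in a solvent rests on single points at the gas-phase geometries, in electronic energy at B3LYP-D3(BJ)/def2-SVP, and is set against the gas phase; the barrier is counted from the minimum at the reactant end of the path; up to 0.5 kcal/mol counts as about the same. For this silyl shift the calculation finds a barrier of 14.5 kcal/mol in the gas phase. With the conductor-like model, acetonitrile lowers the barrier by 0.6 kcal/mol; toluene lowers it by 0.3 kcal/mol: the second counts as about the same as in the gas phase. With SMD, acetonitrile lowers the barrier by 0.7 kcal/mol; toluene lowers it by 0.2 kcal/mol: the second counts as about the same as in the gas phase. The conductor-like model and SMD lie within 0.5 kcal/mol of each other in the barrier, for each solvent. Charges are IAO charges. The labelled atoms are the silicon Si8 and the ring carbons C1, C3, C6, C7 and C9: at them Si8-C3 forms, Si8-C1 breaks, C1-C7 and C9-C6 rise to double bonds, and C3-C9 and C6-C7 drop to single bonds. Signs aside, the labelled atoms bear about as much charge at the transition state as at the reactant end of the path. In every 100 steps computed alike whose labelled atoms bear about as much charge, signs aside, at the transition state, acetonitrile in the conductor-like model lowers the barrier in 46, raises it in 18 and leaves it about the same in 36: this step belongs to the 46 with the lower barrier; in SMD acetonitrile lowers this step's barrier.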